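Which bonds are broken and made in `COC(=O)[C:6]1=[C:9](c2cccnc2)[N:5](C)[C:8](=[O:2])[C:4]1=[O:3]>>COC(=O)[C:6](/[C:9](c1cccnc1)=[N:5]/C)=[C:4]=[O:3].[C-:8]#[O+:2]`, and what does the calculation give for this step? As drawn, from left to right, this step is a loss of carbon monoxide from a pyrrole-2,3-dione to an imidoylketene.

N5-C8 and C8-C4 break, and no pair of atoms that stood apart in the reactant is bonded in the products. These two bonds are the ones that tie C8 into the ring of the reactant. The reactant `COC(=O)[C:6]1=[C:9](c2cccnc2)[N:5](C)[C:8](=[O:2])[C:4]1=[O:3]` is a five-membered ring of one nitrogen and four carbons. N5 carries a methyl group and is bonded to C8 and C9; C8 bears O2 and C4 bears O3, each as a ring carbonyl; C4 is bonded to C6, and C6 is double-bonded to C9. C6 carries the methyl ester group, and C9 carries a pyridine ring, joined through a ring carbon beta to the ring nitrogen. None of the five ring atoms bears hydrogen.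

C8 and O2 leave as `[C-:8]#[O+:2]`, carbon monoxide, drawn with a formal negative charge on C8 and a formal positive charge on O2, and C8-O2 rises to a triple bond. The other product, `C/[N:5]=[C:9](/[C:6](=[C:4]=[O:3])C(=O)OC)c1cccnc1`, is an open chain. In it N5-C9 rises to a double bond, which gives the imine end of the chain. C6-C9 drops to a single bond. C4-C6 rises to a double bond, and C4, with O3 on its other side, is the central carbon of the ketene.

The energies are electronic, in the gas phase; reaction energies are differences between the separate, relaxed molecules of the two sides; only the level of the energy changes: the geometries are those of B3LYP-D3(BJ)/def2-SVP. For this step the calculation gives a reaction energy of 40.0 kcal/mol at B3LYP-D3(BJ)/def2-SVP and of 30.8 kcal/mol at B3LYP-D3(BJ)/def2-TZVP: a shift of -9.2 kcal/mol. Over 226 counted steps of this class, the median shift is -9.1 kcal/mol and eight of ten fall between -9.6 kcal/mol and -8.5 kcal/mol; this step is among those counted and lies inside that span. For a further step in this class, the reaction energy at B3LYP-D3(BJ)/def2-TZVP is estimated as the one at B3LYP-D3(BJ)/def2-SVP less 9.1 kcal/mol, allowing 0.6 kcal/mol, as far as that span reaches from the median; that margin is on the change of level alone. Applied to this step, the rule turns 40.0 kcal/mol into 30.9 kcal/mol (less 9.1 kcal/mol), where B3LYP-D3(BJ)/def2-TZVP gives 30.8 kcal/mol, 0.1 kcal/mol away, inside the margin.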